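`CC(C)(C)[C+]([CH:4]=[CH2:1])[CH:8]=[CH2:6]>>CC(C)(C)C1=[CH:8][CH2:6][CH2:1][CH+:4]1`

`c1cc([C+]([CH:4]=[CH2:1])[CH:8]=[CH2:6])co1>>c1cc(C2=[CH:8][CH2:6][CH2:1][CH+:4]2)co1`

One class holds both reactions shown: taken from left to right as drawn, either one is a 4 pi electrocyclic ring closure of a pentadienyl cation.

The single change between the two structures is the group on the central carbon of the chain: the tert-butyl member carries a tert-butyl group there, and the 3-furyl member carries a 3-furyl group, a five-membered ring of four carbons and one oxygen, joined through a ring carbon that has no bond to that oxygen. Everything else in the drawing is common to both members, so one description serves for the pair. On the left-hand side stands an open-chain cation of five carbons in a row, with the formal positive charge on the central one and a vinyl arm on each side of it: C4 double-bonded to C1 on one arm, C8 double-bonded to C6 on the other. On the right-hand side stands a five-membered carbon ring with one double bond and one formal positive charge. The methylene ends are now joined: C1-C6 is the new bond, and it closes the ring. C1-C4 drops to a single bond, and C8-C6 drops to a single bond. The central carbon now has a double bond to C8, and the formal positive charge is drawn on C4. On both sides the changed group is bonded to that central carbon, an atom whose bonds change, and it sits next to C4 and C8.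

Two reaction energies within 1.0 kcal/mol of each other are too close to call; otherwise the more negative one is named as the lower; what is compared throughout is the reaction energy at B3LYP-D3(BJ)/def2-SVP in the gas phase; neither kind of energy has structures of its own: structures and harmonic frequencies are those of B3LYP-D3(BJ)/def2-SVP; right-hand side less left-hand side, taken between the reactant and the product, each at its lowest located minimum: that is either member's reaction energy; the conditions behind a free energy are an ideal gas at 1 atm for each molecule, and 298.15 K.

In electronic energy the tert-butyl member shows a reaction energy of -19.5 kcal/mol, the 3-furyl member one of -7.4 kcal/mol: the tert-butyl member is lower in reaction energy by 12.1 kcal/mol.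

The tert-butyl member has a reaction energy of -18.4 kcal/mol in free energy, the 3-furyl member one of -6.9 kcal/mol: a difference of 11.5 kcal/mol, and the tert-butyl member lies lower.

The difference, the 3-furyl member's reaction energy less the tert-butyl member's, is itself a reaction energy: that of a formal exchange, the 3-furyl member's reaction run forwards and the tert-butyl member's run backwards.

The tert-butyl member's reaction energy shifts by +1.1 kcal/mol between electronic energy and free energy; the 3-furyl member's shifts by +0.5 kcal/mol; that takes the difference from +12.1 kcal/mol to +11.5 kcal/mol: a change of 0.6 kcal/mol.

For this class the count runs over 46 pairs, which draw on 33 reactions: the median shift of a reaction energy is 1.1 kcal/mol in size, the median change of a difference 0.5 kcal/mol; eight in ten differences change by 1.1 kcal/mol or less; a lower member can be named in electronic energy in 44 pairs: in free energy the same member is lower in 43, the other in none, and the call is too close in 1; this pair is one of the pairs counted for the class.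

For one more pair from the class, the difference in electronic energy serves as the estimate in free energy, to within 1.1 kcal/mol eight times out of ten; of the 44 ranked pairs the ranking survives in 43; a difference changes by 0.5 kcal/mol in the median, a reaction energy on its own shifts by 1.1 kcal/mol: at least twice as much; the 1.1 kcal/mol reflects how the differences scatter, not how accurate the harmonic treatment is.

In this pair the difference changes by 0.6 kcal/mol, within the rule's 1.1 kcal/mol; and the tert-butyl member keeps the lower reaction energy from electronic energy to free energy.

How often such an estimate holds was counted on some computed cases of the class; for further cases it may hold less often.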